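Class, start with the reaction as drawn, and read which groups sit on the reacting atoms: `O=C1CC[N+:6](=[CH2:1])[N-:4]1.C[C:7](C1CC1)=[CH2:2]>>C[C@:7]1(C2CC2)[N:4]2C(=O)CC[N:6]2[CH2:1][CH2:2]1`. On the left, N4 bears the negative charge and sits next to the carbonyl carbon of a five-membered ring. N6, its neighbour in that ring, bears the positive charge and holds C1, a methylene carbon, by a double bond. In the alkene, C2 is a methylene carbon as well, and C7 carries a methyl group and a cyclopropyl group. The step drawn here, read from left to right, is a 1,3-dipolar cycloaddition of an azomethine imine to an alkene.

Now count what has to change. C1-C2 forms and N4-C7 forms, so a new five-membered ring closes through C1, C2, C7, N4 and N6. C1-N6 drops to a single bond, and C2-C7 drops to a single bond too. On the right you see two rings that share N4 and N6, the formal charges on those two atoms are gone, and C7 is bonded to N4, C2, the methyl group and the cyclopropyl group. The transition state in the calculation has the endo shape, with the methyl group as reference.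

You need one convention for the energies: what follows is electronic energy at B3LYP-D3(BJ)/def2-SVP in the gas phase, with each barrier counted from the complex of the two partners, wherever nothing else is named. For the bonds, by bond order is meant the Wiberg bond order in the IAO basis. Now follow the path, and look at the atoms C1, C2, N4 and C7: once 3% of the stretch of the path in which the bonds change lies behind, the electronic energy at B3LYP-D3(BJ)/def2-SVP in the gas phase has come to 5.0 kcal/mol above the complex of the two partners; C1-C2 measures 2.68 Å (bond order 0.07), N4-C7 measures 2.77 Å (0.04).

Where does the transition state lie? The transition state comes at 35% of the stretch of the path in which the bonds change. How far have the two forming bonds come there? At the transition state the two forming bonds stand, on average, at 32% of their change in bond order; under 40% counts as early and over 60% as late, so it is early; the per cent of the stretch measures something else, the place on the way. The calculation gives this transition state a barrier of 11.9 kcal/mol at B3LYP-D3(BJ)/def2-SVP in the gas phase, in electronic energy, above the complex of the two partners. Beside it stands a barrier of 16.2 kcal/mol at ωB97M-V/def2-TZVP//B3LYP-D3(BJ)/def2-SVP in the gas phase, in electronic energy, above the complex of the two partners.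

Do C1-C2 and N4-C7 change together or one after the other? Along the path C1-C2 changes before N4-C7. Bond by bond, C1-C2 reaches half of its change at 38% of the stretch of the path in which the bonds change, and N4-C7 reaches half of its change at 66% of that stretch. Along the path the bonds change in one stage.

Now return to C1-C2 and N4-C7: once 98% of the stretch of the path in which the bonds change lies behind, the electronic energy at B3LYP-D3(BJ)/def2-SVP in the gas phase has come to 19.7 kcal/mol below the complex of the two partners; C1-C2 measures 1.54 Å (bond order 0.99), N4-C7 measures 1.62 Å (0.85). The point at 98% of that stretch is not the path's end: its energy stands 12.9 kcal/mol above the minimum at the product end of the path. The step has a reaction energy of -32.6 kcal/mol at B3LYP-D3(BJ)/def2-SVP in the gas phase, in electronic energy, between the minima at the two ends of the path.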